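Look at the left side of `C1COC([CH2:2]/[CH:4]=[CH:5]\[CH:3]=[CH2:9])O1>>C1COC(/[CH:2]=[CH:4]\[CH:5]=[CH:3]/[CH3:9])O1`: a five-membered ring of two oxygens and three carbons, a cyclic acetal, carries a side chain on the carbon between its two oxygens. That side chain begins with a methylene, C2, so C2 sits right next to the acetal carbon and bears no oxygen of its own. Then come C4 and C5, joined by a double bond with C2 and C3 drawn on the same side of it, and then C3 and C9, joined by a second double bond, with C9 as a bare methylene end. So the chain is a diene with a methylene attached at one end: five carbons in a row, in the order C2, C4, C5, C3, C9. No substituent stands on C4, C5, C3 or C9.

Now the right side. The acetal ring is unchanged and the same five carbons are there, but C2 carries one hydrogen and a double bond to C4, C5 has a double bond to C3, and C9 has become a methyl group. Counting hydrogens tells what moved: C2 has lost one, C9 has gained one, and H2 is the hydrogen that travels from one end of the five-carbon chain to the other. H2-C2 breaks and H2-C9 forms in the same step. The double bonds move one place along the chain: C2-C4 rises to a double bond, C4-C5 drops to a single bond, C5-C3 rises to a double bond and C3-C9 drops to a single bond. No bond to either oxygen changes. Both double bonds on the right are drawn cis.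

How high is the barrier to carrying H2 along that chain? Energies are electronic, at B3LYP-D3(BJ)/def2-SVP; the barrier is counted from the minimum at the reactant end of the path; each number in a solvent rests on single points at the gas-phase geometries and is set against the gas phase; 0.5 kcal/mol or less counts as about the same. For H2 passing from C2 to C9, the calculation gives a barrier of 35.2 kcal/mol in the gas phase. Acetonitrile raises the barrier by 0.1 kcal/mol in the conductor-like model and leaves it unchanged to the tenth of a kcal/mol in SMD: both count as about the same as in the gas phase. Toluene raises the barrier by 0.1 kcal/mol in the conductor-like model and leaves it unchanged to the tenth of a kcal/mol in SMD: both count as about the same as in the gas phase. In the conductor-like model the barrier comes out about the same in acetonitrile and in toluene: 0.0 kcal/mol apart. The charges are IAO charges. The named atoms are the five chain carbons C2, C4, C5, C3 and C9 and the travelling hydrogen H2: H2-C9 forms, H2-C2 breaks, C2-C4 and C5-C3 rise to double bonds, and C4-C5 and C3-C9 drop to single bonds. At the transition state the named atoms bear about as much charge, signs aside, as at the reactant end of the path. Take 100 steps computed alike whose named atoms bear about as much charge, signs aside, at the transition state: acetonitrile in the conductor-like model lowers the barrier in 51 of them, leaves it about the same in 33 and raises it in 16; this step is among the 33 with about the same barrier; in SMD acetonitrile leaves this step's barrier about the same.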